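In `CC[C:1]([CH:6]=[CH2:4])=[CH2:7].O=C/[CH:8]=[CH:5]/Cl>>CC[C:1]1=[CH:6][CH2:4][C@@H:5](Cl)[C@H:8](C=O)[CH2:7]1`, the bonds to be made are C4-C5 and C7-C8, each joining a carbon atom of one molecule to a carbon atom of the other. As drawn, from left to right, this step is a Diels-Alder reaction. The left side holds two molecules. One is a conjugated diene of six carbons: C1-C7 and C4-C6 are its double bonds, linked through the single bond C6-C1, with C7 and C4 as its methylene ends and an ethyl group on C1. The other is an aldehyde of three carbons, whose double bond is C5-C8: C8 carries the formyl group, C5 carries a chlorine atom, and these two substituents stand trans across that bond as drawn. The right side holds one molecule, a cyclohexene whose six ring atoms are C1, C6, C4, C5, C8 and C7. Of the bonds between the reacting atoms, C1-C7, C4-C6 and C5-C8 each drop to a single bond, and C6-C1 rises to a double bond, which is the one double bond of the ring. What is gone from the left side is thus three double bonds, while every atom stays attached to the neighbours it had. C5 and C8 are stereocentres in the product, each with the configuration drawn. Each reaction energy is the difference between the separate, relaxed molecules of the two sides: what the product side has, less what the reactant side has; the class is one in which two molecules become one; geometries, harmonic frequencies and energies are all computed at B3LYP-D3(BJ)/def2-SVP in the gas phase; each species counts as an ideal gas at 1 atm, 298.15 K. A correction of +18.4 kcal/mol leads from this step's reaction energy of -47.5 kcal/mol in electronic energy to -29.1 kcal/mol in free energy. +14.7 kcal/mol is the entropy term by itself: two freely moving molecules have become one, which trades translation and rotation for vibration; the remaining +3.7 kcal/mol of the correction comes from zero-point energy and thermal enthalpy. Leaving the class aside and counting all 22,021 computed steps in which two molecules become one, none larger than 28 non-hydrogen atoms, the median of the corrections is +18.1 kcal/mol and four in five fall between +16.1 kcal/mol and +19.7 kcal/mol; for a step whose class is not counted, that gives: electronic reaction energy plus 18.1 kcal/mol, margin 2.0 kcal/mol. That count is mostly of cycloadditions, though, and a whole class of any kind can lie outside its margin, often at about 15 kcal/mol. In this class by itself 4,078 steps are counted: a median correction of +18.9 kcal/mol, with four in five from +17.3 kcal/mol to +19.7 kcal/mol; this step lies inside that range. To estimate the reaction energy in free energy of a further step of this class, add 18.9 kcal/mol to its electronic reaction energy and allow 1.6 kcal/mol, that range's farthest reach from its median; such a margin covers the correction alone and says nothing of how accurate either reaction energy is. On this step the coarser rule gives -29.4 kcal/mol against -29.1 kcal/mol computed: 0.3 kcal/mol apart, inside the coarser rule's margin of 2.0 kcal/mol. The class's rule on this step: -47.5 kcal/mol plus 18.9 kcal/mol gives -28.6 kcal/mol, 0.5 kcal/mol from the computed -29.1 kcal/mol, inside the class's margin of 1.6 kcal/mol; here the coarser rule comes nearer.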